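`CO[C:9]1=[CH:2][CH:4]=[CH:6]CC1.C[C:8]#[C:7]C=O`

Notes to self: one saddle point, read at several levels. In the six-membered ring of the cyclic reactant, C9 carries the methoxy group and is joined to a ring methylene, while C6 carries one hydrogen and is joined to the other ring methylene. C2 and C4 lie between them, each with one hydrogen, and the two double bonds are C9-C2 and C4-C6. In the open-chain reactant, C8 carries a methyl group and C7 an aldehyde group, and a triple bond joins C8 to C7.

The step as drawn: `CO[C:9]1=[CH:2][CH:4]=[CH:6]CC1.C[C:8]#[C:7]C=O>>CO[C@@:9]12CC[C@@H:6]([CH:4]=[CH:2]1)[C:7](C=O)=[C:8]2C`.

Two bonds form, C9-C8 and C6-C7, so the methoxy-bearing carbon ends up joined to the methyl-bearing carbon, and C6 to the aldehyde-bearing carbon. C9-C2 and C4-C6 drop to single bonds, C2-C4 rises to a double bond, and C8-C7 is drawn double on the right. At the saddle point the reacting atoms form a ring of six atoms. As drawn, from left to right, this step is a Diels-Alder reaction with an alkyne as the dienophile. Turning an acyl group about its bond to the alkyne carbon can give more than one saddle point, and only one of them is given here, so its barrier is not shown to be the lowest; a check of eight reactions of amide, aldehyde, trifluoromethyl ketone and diester alkynes (b3lyp-d3bj with def2-svp, up to five starts each) found two to four, the two lowest about the same in height on six, close on two.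

The saddle point and the minima on both sides were optimised at B3LYP-D3(BJ)/def2-SVP, and every other level here is a single point on those structures. How far does the barrier differ from level to level? How high is it at each one? And what happens to the reaction energy? The level is B3LYP-D3(BJ)/def2-SVP in the gas phase, the energies are given in electronic energy and a barrier is counted from the separated molecules, unless something else is named.

Shifts before barriers, in the order the names suggest, beginning with the other basis set under the same functional name. Set against B3LYP-D3(BJ)/def2-SVP, B3LYP-D3(BJ)/6-31G(d)//B3LYP-D3(BJ)/def2-SVP moves the barrier, counted from the separated molecules, by 0.8 kcal/mol: the two values count as about the same; both barriers are in electronic energy in the gas phase. Next, a new functional on the same basis set. Set against B3LYP-D3(BJ)/def2-SVP, ωB97X-D/def2-SVP//B3LYP-D3(BJ)/def2-SVP raises the barrier, counted from the separated molecules, by 5.3 kcal/mol; both barriers are in electronic energy in the gas phase. Then a new functional and a new basis set at once. Set against B3LYP-D3(BJ)/def2-SVP, ωB97M-V/def2-TZVP//B3LYP-D3(BJ)/def2-SVP raises the barrier, counted from the separated molecules, by 6.6 kcal/mol; both barriers are in electronic energy in the gas phase.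

Now the barriers themselves, in that order. The reference point is a barrier of 14.3 kcal/mol above the separated molecules, in electronic energy at B3LYP-D3(BJ)/def2-SVP in the gas phase. With the other basis set, the calculation has a barrier of 13.5 kcal/mol above the separated molecules, in electronic energy at B3LYP-D3(BJ)/6-31G(d)//B3LYP-D3(BJ)/def2-SVP in the gas phase. The next single point brings a barrier of 19.6 kcal/mol above the separated molecules, in electronic energy at ωB97X-D/def2-SVP//B3LYP-D3(BJ)/def2-SVP in the gas phase. The remaining one brings a barrier of 20.9 kcal/mol above the separated molecules, in electronic energy at ωB97M-V/def2-TZVP//B3LYP-D3(BJ)/def2-SVP in the gas phase.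

Now the reaction energies, with the levels in the same order. The geometry's own level has a reaction energy that comes to -48.8 kcal/mol between the separate, relaxed molecules of the two sides, in electronic energy at B3LYP-D3(BJ)/def2-SVP in the gas phase. The other basis set has a reaction energy that comes to -49.0 kcal/mol between the separate, relaxed molecules of the two sides, in electronic energy at B3LYP-D3(BJ)/6-31G(d)//B3LYP-D3(BJ)/def2-SVP in the gas phase. Next comes a reaction energy that comes to -53.7 kcal/mol between the separate, relaxed molecules of the two sides, in electronic energy at ωB97X-D/def2-SVP//B3LYP-D3(BJ)/def2-SVP in the gas phase. The remaining entry in these notes is a reaction energy that comes to -49.1 kcal/mol between the separate, relaxed molecules of the two sides, in electronic energy at ωB97M-V/def2-TZVP//B3LYP-D3(BJ)/def2-SVP in the gas phase.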